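`COC(=O)[N-:9][N+:5](C)=[CH2:3].CO/[CH:4]=[CH:6]/C>>COC(=O)[N:9]1[N:5](C)[CH2:3][C@@H:6](C)[C@@H:4]1OC`

`COC(=O)[N-:9][N+:5](C)=[CH2:3].C/[CH:6]=[CH:4]/C>>COC(=O)[N:9]1[N:5](C)[CH2:3][C@@H:6](C)[C@@H:4]1C`

One class holds both reactions shown: taken from left to right as drawn, either one is a 1,3-dipolar cycloaddition of an azomethine imine to an alkene.

One group changes between the two: C4 carries a methoxy group, bound through its oxygen, in the methoxy member and a methyl group in the methyl member. Left-hand side of each member: two separate molecules. One is the same for both, an open chain in which the methylene carbon C3 is double-bonded to N5, and N5 is bonded to N9. N5 has a positive formal charge and a methyl group; N9 has a negative formal charge and a methoxycarbonyl group. The other molecule is an alkene with the double bond C6-C4, drawn trans, and C6 carries a methyl group. Right-hand side of each member: one neutral molecule, a five-membered ring of N9, N5, C3, C6 and C4. New for both members are C3-C6 and N9-C4. C3-N5 drops to a single bond, and C6-C4 drops to a single bond. Note for later: the changed group sits right on C4, an atom whose bonds change, on both sides. On the left C4 is one end of the double bond; on the right it is the ring carbon bonded to N9 and C6.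

The four reaction energies are computed at B3LYP-D3(BJ)/def2-SVP for the gas phase; the structures of reactants and products were optimised once, at B3LYP-D3(BJ)/def2-SVP, and their harmonic frequencies come from that level too; reaction energies are ranked with their signs, the more negative being the lower, and not ranked at 1.0 kcal/mol or less apart; both reaction energies are defined alike: the difference between the separate, relaxed molecules of the two sides, with the left-hand side subtracted; the zero-point-corrected energy of a molecule is its electronic energy together with what its harmonic vibrations hold at absolute zero.

The methoxy member's reaction energy in electronic energy amounts to -52.4 kcal/mol, the methyl member's to -50.0 kcal/mol; the two differ by 2.4 kcal/mol, with the methoxy member the lower.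

In the zero-point-corrected energy, -48.2 kcal/mol is computed as the reaction energy of the methoxy member, -45.2 kcal/mol as that of the methyl member; the two differ by 3.0 kcal/mol, with the methoxy member the lower.

On paper, the methyl member's reaction forwards and the methoxy member's backwards add up to an exchange, whose energy is the methyl member's reaction energy less the methoxy member's.

The shifts from electronic energy to the zero-point-corrected energy are +4.2 kcal/mol (the methoxy member) and +4.8 kcal/mol (the methyl member); the difference reads +2.4 kcal/mol in electronic energy and +3.0 kcal/mol in the zero-point-corrected energy and so changes by 0.6 kcal/mol.

For this class the count runs over 288 pairs, which draw on 303 reactions: 0.2 kcal/mol is the median size of a difference's change, 4.9 kcal/mol that of a reaction energy's shift; in eight pairs out of ten the change is 0.5 kcal/mol or less; for the 200 pairs that can be ranked in electronic energy, the ranking in the zero-point-corrected energy is the same in 184, reversed in none and too close to call in 16; this pair is one of the pairs counted for the class.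

For one more pair from the class, no correction is applied: the difference in electronic energy is taken over in the zero-point-corrected energy, and eight times out of ten that misses by 0.5 kcal/mol or less; of the 200 ranked pairs the ranking survives in 184; a difference changes by 0.2 kcal/mol in the median, a reaction energy on its own shifts by 4.9 kcal/mol: at least twice as much; agreement between the two settings is counted; the accuracy of the harmonic treatment is a separate matter.

Carried over unchanged, this pair's difference would be off by 0.6 kcal/mol, outside the 0.5 kcal/mol allowed; and the methoxy member keeps the lower reaction energy from electronic energy to the zero-point-corrected energy.

How often such an estimate holds was counted on some computed cases of the class; for further cases it may hold less often.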